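Bonds to account for in `C[C:2]#[N+:7][O-:9].C[C:1](C)=[N:4]C(F)(F)F>>C[C:2]1=[N:7][O:9][C:1](C)(C)[N:4]1C(F)(F)F`: C2-N4 and O9-C1 are the two new ones, and no bond breaks outright. The step drawn here, read from left to right, is a 1,3-dipolar cycloaddition of a nitrile oxide to an imine. The nitrile oxide is `C[C:2]#[N+:7][O-:9]`, a three-atom chain of C2, N7 and O9. C2 carries a methyl group and is triple-bonded to N7; N7 bears the formal plus charge; O9, single-bonded to N7, bears the formal minus charge. The imine is `C[C:1](C)=[N:4]C(F)(F)F`. Its C1 carries two methyl groups and is double-bonded to N4, and N4 carries the trifluoromethyl group. Note the pairing: the carbon end of the chain goes to the imine nitrogen, the oxygen end to the imine carbon. C2-N7 drops to a double bond and N4-C1 drops to a single bond. The product `C[C:2]1=[N:7][O:9][C:1](C)(C)[N:4]1C(F)(F)F` has a new five-membered ring and no formal charges. C2 now bears its methyl group, N7 and N4; C1 bears its two methyl groups, O9 and N4; N4 bears C1, C2 and the trifluoromethyl group. Geometries from B3LYP-D3(BJ)/def2-SVP; on them electronic energies in the gas phase, barriers from the separated molecules. From M06-2X/def2-TZVP to ωB97M-V/def2-TZVP this step's barrier goes from 12.5 kcal/mol to 9.3 kcal/mol: by -3.2 kcal/mol. Among the 72 steps of its class computed alike the median move is -2.6 kcal/mol; between -3.3 kcal/mol and -1.7 kcal/mol lie eight of ten: this step lies inside that span. What carries over to a next step computed alike is the barrier at M06-2X/def2-TZVP plus the class's median, with an allowance of 0.9 kcal/mol, as an estimate of the barrier at ωB97M-V/def2-TZVP: eight of ten or more of the counted steps lay inside. If nothing is added, this step's barrier at M06-2X/def2-TZVP is 3.2 kcal/mol off the one at ωB97M-V/def2-TZVP; adding the median gives 9.9 kcal/mol and leaves 0.6 kcal/mol: within the allowance. This step is itself among the 72 steps counted.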